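What could the forecaster see, and what could it not? It had the drawn structures and the bonds that change, and it had no number from any calculation. The step as drawn is `[c:6]1(-c2cscc2-c2cc(c(OC)c(OC)c2)OC)ccc2[c:3](OCCO2)[cH:4]1.[CH3:1]>>c1c([C:6]2[C@H:4]([C:3]3OCCOC3=CC=2)[CH3:1])c(cs1)-c1cc(c(c(OC)c1)OC)OC`.

The step is an addition of a small carbon radical to a carbon of a six-membered aromatic ring.

Which atoms are involved? C1 is the carbon of the methyl radical. C4 is a ring carbon that carries a hydrogen, and it is bonded to C3 and C6 in the benzene ring of the substrate. C3 bears an oxygen of the six-membered dioxane ring, and C6 bears the thiophene ring. C4-C1 is the one new bond, and no bond breaks. In the product, C3-C4 and C6-C4 are drawn as single bonds.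

How high should the barrier be? The forecaster reasoned that the ring would begin to lose its aromatic stabilisation before the new bond gave much back. It expected a cyclohexadienyl radical with spin spread onto C3 and C6. The oxygen on C3 should offer some stabilisation, and the thiophene ring on C6 should take up some spin. Twisting of that ring was thought to limit the overlap. The forecaster judged that polar assistance would be small. It concluded that this barrier would lie a little below that of plain benzene.

How long should the new bond be at the saddle point? The forecaster reasoned that an exothermic addition should have an early transition state. It expected the forming C4-C1 bond to be long there.

What does the calculation give for the energy? The zero is the isolated molecules, in gas-phase electronic energy. Both energies and geometries come from a neural network potential named OrbMol v2. The step as a whole has a reaction energy of -20.7 kcal/mol between the separate, relaxed molecules of the two sides. The climb to the transition state comes out as a barrier of 6.4 kcal/mol, and the blind forecast of 7.5 kcal/mol for the barrier came out 1.1 kcal/mol too high. The path began from one starting conformer.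

What happens to the ring bonds around C4? The optimised structures show C3-C4 at 1.38 Å at the path's start, C3-C4 at 1.41 Å at the transition state and C3-C4 at 1.49 Å at the path's product end. On the other side of the same atom they show C6-C4 measuring 1.39 Å at the start of the path, C6-C4 at 1.41 Å in the transition state and C6-C4 at 1.51 Å at the product end.

How long is the new bond? The computed geometry has C4-C1 of length 1.55 Å at the product end. For the bond as it forms, the calculation yields C4-C1 of length 2.20 Å at the saddle, and the guess of 2.30 Å for C4-C1 ended up 0.10 Å too long. The potential was built to copy ωB97M-V with def2-TZVPD. The energy of the separated reactants was raised by four tenths of a kcal/mol, to match DFT on similar steps.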